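What can be read off the drawing, before any energy is known? In the ethyl member, `CC[N:4]([SiH3:2])[C:5](C)=[O:8]>>CC/[N:4]=[C:5](\C)[O:8][SiH3:2]`, N4 carries three groups: a silyl group, an ethyl group and the acetyl carbon C5, whose oxygen is O8. The 3-nitrophenyl member, `C[C:5](=[O:8])[N:4](c1cccc([N+](=O)[O-])c1)[SiH3:2]>>C/[C:5]([O:8][SiH3:2])=[N:4]\c1cccc([N+](=O)[O-])c1`, is drawn alike, with one difference: the group on N4 is a 3-nitrophenyl ring in place of the ethyl group. The change stands directly on a reacting atom, the one that loses its bond to silicon. Si2-N4 breaks and Si2-O8 forms in the same step, while N4-C5 rises to a double bond and C5-O8 drops to a single bond.

What, then, can a group on N4 do to this shift? The forecaster reasoned that nitrogen would take on negative charge in the transition state. The forecaster argued that an ethyl group would do nothing to stabilise that charge. A 3-nitrophenyl group should weaken the bond from nitrogen to silicon in the reactant, and it should spread the charge over the ring. The forecaster expected the 3-nitrophenyl member to have the lower barrier, and it guessed at the size of the gap.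

Unless something else is named, an energy here is an electronic energy at ωB97M-V/def2-TZVP on geometries from B3LYP-D3(BJ)/def2-SVP in the gas phase, and a barrier is counted from the reactant at its lowest located minimum. On the direction of the effect, the blind forecast that the 3-nitrophenyl member would have the lower barrier holds: the barrier in electronic energy above the reactant at its lowest located minimum at ωB97M-V/def2-TZVP//B3LYP-D3(BJ)/def2-SVP in the gas phase for the ethyl member, 11.3 kcal/mol, is higher than that for the 3-nitrophenyl member, 10.1 kcal/mol. How wide is the gap itself? The barrier in electronic energy above the reactant at its lowest located minimum at ωB97M-V/def2-TZVP//B3LYP-D3(BJ)/def2-SVP in the gas phase of the 3-nitrophenyl member lies 1.2 kcal/mol below that of the ethyl member. The blind forecast of 4.0 kcal/mol for the gap by which the 3-nitrophenyl member would lie below the other, both barriers taken in electronic energy above the reactant at its lowest located minimum at ωB97M-V/def2-TZVP//B3LYP-D3(BJ)/def2-SVP in the gas phase, came out 2.8 kcal/mol too large.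

Two barriers leave open what the two saddle points look like. The bond to ask about is Si2-N4, which stands on the changed atom, and then Si2-O8: how far has each come in the ethyl member, and how far in the 3-nitrophenyl member? For the yardstick, bond orders are Wiberg bond orders in the IAO basis, at B3LYP-D3(BJ)/def2-SVP. The two members are about the same in the mean share of their change in bond order that the two forming and breaking bonds have made, the share of its change in bond order that Si2-O8 has made, the share of its change in bond order that Si2-N4 has made and the synchronicity, all at the transition state. Where on the path does each saddle point stand? The transition state is central in both members.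

The saddle points are one question, the ends of the step another. What separates reactant from product in each member? The reaction energy in electronic energy between the separate, relaxed molecules of the two sides at ωB97M-V/def2-TZVP//B3LYP-D3(BJ)/def2-SVP in the gas phase for the 3-nitrophenyl member, 0.1 kcal/mol, is lower than that for the ethyl member, 3.9 kcal/mol. How do the two barriers stand at the level that supplied the geometries? The barrier in electronic energy above the reactant at its lowest located minimum at B3LYP-D3(BJ)/def2-SVP in the gas phase for the ethyl member, 13.6 kcal/mol, is higher than that for the 3-nitrophenyl member, 11.5 kcal/mol.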